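In `O=C1C=C(Cl)C(=O)[CH:1]=[CH:4]1.FC(F)(F)[C:7](=[O:8])[O:5][OH:3]>>O=C1C=C(Cl)C(=O)[C@H:1]2[C@@H:4]1[O:3]2.FC(F)(F)[C:7]([OH:8])=[O:5]` the bonds to be made are C4-O3, C1-O3 and H3-O8, and the bonds to be broken are O3-H3 and O3-O5. As drawn, from left to right, this step is an epoxidation of an alkene by a peracid (the Prilezhaev reaction). One reactant is chlorobenzoquinone, `O=C1[CH:4]=[CH:1]C(=O)C(Cl)=C1`: a six-membered ring of carbon atoms with two carbonyl groups in para positions and two ring double bonds. One of these double bonds has a chlorine atom on one of its carbons. The other joins C1 and C4, and each of these two atoms bears one hydrogen and a bond to a carbonyl carbon. The carbonyl carbon bound to C1 is also bound to the ring carbon with the chlorine; the carbonyl carbon bound to C4 is also bound to a ring carbon with a hydrogen. The other reactant is trifluoroperacetic acid, `[O:8]=[C:7]([O:5][OH:3])C(F)(F)F`. Its C7 carries the trifluoromethyl group, a double bond to O8 and a single bond to O5; O5 is bound to O3, and O3 bears H3. O3 passes from the peracid to C1 and C4, and H3 passes from O3 to O8. C4-C1 drops to a single bond. O5-C7 rises to a double bond, and C7-O8 drops to a single bond. New in `O=C1C=C(Cl)C(=O)[C@@H:1]2[O:3][C@H:4]12` is a three-membered ring of C1, C4 and O3, fused to the six-membered ring, with C1 and C4 each bearing O3 and one hydrogen. The peracid leaves as trifluoroacetic acid, `[O:5]=[C:7]([OH:8])C(F)(F)F`, with the former H3 on O8.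

Electronic energies in the gas phase, barriers from the separated molecules; both levels on geometries from B3LYP-D3(BJ)/def2-SVP. The barrier of this step: 30.6 kcal/mol at M06-2X/def2-TZVP; 25.7 kcal/mol at ωB97M-V/def2-TZVP; the move, -4.9 kcal/mol. That move has a median of -3.9 kcal/mol in its class (149 steps computed alike) and runs from -4.4 kcal/mol to -3.1 kcal/mol in eight of ten: this step lies under the lower end of that span. A next step of this class computed alike: its barrier at M06-2X/def2-TZVP plus the class's median, give or take 0.8 kcal/mol, is what to expect at ωB97M-V/def2-TZVP: it held in eight of ten or more of these steps. Held against this step: the sum, 26.7 kcal/mol, lies 1.0 kcal/mol from the barrier at ωB97M-V/def2-TZVP, 25.7 kcal/mol: outside the allowance.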